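Start with the ring of atoms in which the bonds change, and you find it in the reaction as drawn: `O=[S@@:2]1[CH2:6][C:8](c2cccc(F)c2)=[CH:4][CH2:3][O:9]1>>O=[S:2]=[O:9].Fc1cccc([C:8](=[CH2:6])[CH:4]=[CH2:3])c1`. The step drawn here, read from left to right, is a retro-hetero-Diels-Alder loss of sulfur dioxide from a sultine to a diene. Which atoms make up that ring in the sultine? Read it from sulfur: S2, C6, C8, C4, C3, O9 and back to S2, six atoms as drawn. What sits on them? S2 carries an exocyclic oxygen through a double bond. C6 and C3 are methylene groups, and C4 bears one hydrogen. C8 bears a meta-fluorophenyl group and is joined to C4 by the ring's only carbon-carbon double bond. Which bonds change? You break two: C6-S2 breaks and C3-O9 breaks. O9-S2 rises to a double bond, which gives sulfur dioxide. C6-C8 rises to a double bond, C4-C3 rises to a double bond, and C8-C4 drops to a single bond. In the diene, C6 and C3 are now methylene ends. At the saddle point the reacting atoms form a ring of six atoms, and its shape is exo. Both barriers count from the reactant at its lowest located minimum, at B3LYP-D3(BJ)/def2-SVP in the gas phase, with geometries and harmonic frequencies of that level; in this class one molecule passes through the saddle point. The energy that vibrations keep at absolute zero, the zero-point energy, differs between starting point and saddle point: that difference is added to the electronic barrier. A correction of -1.9 kcal/mol leads from this step's barrier of 21.1 kcal/mol in electronic energy to 19.2 kcal/mol with zero-point energy. Counted over 324 of the class's steps, the correction has a median of -1.7 kcal/mol; the middle four fifths reach from -1.9 kcal/mol to -1.5 kcal/mol; the step told here lies at the lower end of that range. With only the electronic barrier of a further step in hand: take off 1.7 kcal/mol, keep 0.2 kcal/mol as margin; at least four of five counted steps lay inside. On this step the rule predicts 19.4 kcal/mol, the calculation finds 19.2 kcal/mol, 0.2 kcal/mol away, inside the margin.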